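Let us start with what is drawn on the board. The diene `[CH2:3]=[CH:5][C:4](=[CH2:8])C` carries a methyl group on C4, an inner carbon, while C3 and C8 are its two methylene ends. Its partner `[CH2:1]=[C:7](C)[N+](=O)[O-]` has a methyl group and a nitro group on C7, and C1 is a bare methylene. Two bonds form, C3-C1 and C8-C7, so a six-membered ring closes, giving `C[C:4]1=[CH:5][CH2:3][CH2:1][C@@:7](C)([N+](=O)[O-])[CH2:8]1`. C5-C4 rises to a double bond. C3-C5, C4-C8 and C1-C7 each drop to a single bond. The reacting atoms form a ring of six atoms at the saddle point, and its shape is endo.

How high is the barrier, and which number do we mean when we say that? We need a convention before we write anything down: unless something else is named, an energy here is an electronic energy at ωB97M-V/def2-TZVP on geometries from B3LYP-D3(BJ)/def2-SVP in the gas phase, and a barrier is counted from the separated molecules.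

For this saddle point we then write a barrier in electronic energy above the separated molecules at ωB97M-V/def2-TZVP//B3LYP-D3(BJ)/def2-SVP in the gas phase that comes to 17.3 kcal/mol. Now we walk through the kinds of energy. With the vibrational ground state included we have a barrier in electronic energy with zero-point energy above the separated molecules at ωB97M-V/def2-TZVP//B3LYP-D3(BJ)/def2-SVP in the gas phase that comes to 18.9 kcal/mol. Next on the board comes a barrier in enthalpy above the separated molecules at ωB97M-V/def2-TZVP//B3LYP-D3(BJ)/def2-SVP in the gas phase that comes to 18.2 kcal/mol. The step after that gives a barrier in free energy (harmonic, 1 atm) above the separated molecules at ωB97M-V/def2-TZVP//B3LYP-D3(BJ)/def2-SVP in the gas phase that comes to 32.1 kcal/mol.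

What happens to soft vibrations? In the treatment after Grimme, the entropy of every vibration is placed between that of a harmonic oscillator and that of a free rotor, moving toward the rotor as the vibration softens, while zero-point energy and enthalpy remain harmonic. Handled this way, the calculation yields a barrier in free energy (low modes after Grimme, 1 atm) above the separated molecules at ωB97M-V/def2-TZVP//B3LYP-D3(BJ)/def2-SVP in the gas phase that comes to 32.4 kcal/mol. Changing the standard state as well, we get a barrier in free energy (low modes after Grimme, 1 M) above the separated molecules at ωB97M-V/def2-TZVP//B3LYP-D3(BJ)/def2-SVP in the gas phase that comes to 30.5 kcal/mol.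

Now we keep the geometries and change the level of theory. Side by side, with the saddle point and the minima on both sides kept as optimised at B3LYP-D3(BJ)/def2-SVP, the barrier in electronic energy above the separated molecules in the gas phase comes to 9.2 kcal/mol at B3LYP-D3(BJ)/def2-SVP, 8.9 kcal/mol at B3LYP-D3(BJ)/6-31G(d), 14.0 kcal/mol at B3LYP-D3(BJ)/def2-TZVP, 13.5 kcal/mol at ωB97X-D/def2-SVP and 17.3 kcal/mol at ωB97M-V/def2-TZVP. Against the geometry's own level we note each shift in turn. For the other small basis, in electronic energy in the gas phase, the change from B3LYP-D3(BJ)/def2-SVP to B3LYP-D3(BJ)/6-31G(d)//B3LYP-D3(BJ)/def2-SVP moves the barrier, counted from the separated molecules, by 0.2 kcal/mol, which counts as about the same. For the triple-zeta basis, in electronic energy in the gas phase, the change from B3LYP-D3(BJ)/def2-SVP to B3LYP-D3(BJ)/def2-TZVP//B3LYP-D3(BJ)/def2-SVP raises the barrier, counted from the separated molecules, by 4.8 kcal/mol. For the other functional, in electronic energy in the gas phase, the change from B3LYP-D3(BJ)/def2-SVP to ωB97X-D/def2-SVP//B3LYP-D3(BJ)/def2-SVP raises the barrier, counted from the separated molecules, by 4.4 kcal/mol.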